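The forecaster in this case saw the drawn structures, the list of bonds that change, the level and the medium; it saw no number of the calculation. Partner A is `O=[C:5]=[CH:3]Cl`, which bears C3 and C5, and partner B is `[O:4]=[CH:8]CC1CCCC1`, which bears O4 and C8. C5 is the central carbon of partner A, double-bonded to oxygen and to C3, and C3 carries the chlorine. C8 is the carbonyl carbon of partner B, with O4 as its oxygen, and a methylene group links C8 to the cyclopentane ring. C3-C8 and C5-O4 are the two new bonds. The drawn product is a four-membered ring with one ring oxygen and a carbonyl group, and it bears the chlorine and the cyclopentylmethyl group as substituents. What the drawings leave open is how high the climb is, how long the forming bonds are at the transition state, and where on the path that point stands.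

The forecaster reasoned that O4 would attack the electrophilic C5 first and that C3-C8 would trail. It expected C5-O4 to be short for a forming bond at the transition state and C3-C8 to be long. The forecaster thought that the chlorine on C3 should lower the barrier, and it judged that an aldehyde with no Lewis acid beside it would push the other way. The forecaster expected a central transition state because C5-O4 should be quite formed while C3-C8 should stay long.

For the energies, one convention applies: unless something else is named, an energy here is an electronic energy at ωB97M-V/def2-TZVP on geometries from B3LYP-D3(BJ)/def2-SVP in the gas phase, and a barrier is counted from the complex of the two partners. The path has a single stage. The climb along that path is the first thing to pin down. With the saddle point and the minima on both sides kept as optimised at B3LYP-D3(BJ)/def2-SVP, the barrier in electronic energy above the complex of the two partners in the gas phase comes to 19.5 kcal/mol at B3LYP-D3(BJ)/def2-SVP, 20.4 kcal/mol at M06-2X/6-31G(d), 22.1 kcal/mol at ωB97X-D/def2-SVP, 22.6 kcal/mol at ωB97X-D/def2-TZVP and 21.2 kcal/mol at ωB97M-V/def2-TZVP. The blind forecast of 26.0 kcal/mol for the barrier in electronic energy above the complex of the two partners at ωB97M-V/def2-TZVP//B3LYP-D3(BJ)/def2-SVP in the gas phase lies 4.8 kcal/mol over the calculated value. Over the whole step, the calculation arrives at a reaction energy of -33.9 kcal/mol in electronic energy between the minima at the two ends of the path at ωB97M-V/def2-TZVP//B3LYP-D3(BJ)/def2-SVP in the gas phase.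

The geometry of the saddle point speaks to the two forming bonds. The optimised structure has a C5-O4 distance of 1.78 Å at the transition state. The forecast of 1.85 Å for C5-O4 is 0.07 Å longer than the calculated value and counts as a hit. The other new bond shows a C3-C8 distance of 2.35 Å. The forecast of 2.25 Å for C3-C8 is 0.10 Å shorter than the calculated value and counts as a hit. At the other end of the path, the ring has a C5-O4 distance of 1.36 Å at the product end of the path and a C3-C8 distance of 1.55 Å.

For the electronic structure of the saddle point, bond orders are Wiberg bond orders in the IAO basis and charges are IAO charges, at B3LYP-D3(BJ)/def2-SVP. The computed structure has a bond order of 0.25 for C3-C8 at the transition state and a bond order of 0.43 for C5-O4. The bonds present in the partners stand at a bond order of 1.37 for C3-C5 and a bond order of 1.44 for C8-O4. Turning to the frontier orbitals, the gap from the HOMO of partner A to the LUMO of partner B at B3LYP-D3(BJ)/def2-SVP, 5.8 eV, is larger than the gap from the HOMO of partner B to the LUMO of partner A at B3LYP-D3(BJ)/def2-SVP, 4.7 eV. Across the two partners, partner B has given up 0.07 e of charge at the transition state, and partner A has taken up 0.07 e of charge at the transition state. Along the path as a whole, C3-C8 has made 26% of its change in bond order at the transition state, and C5-O4 has made 40% of its change in bond order. On average the two forming bonds stand at 33% of their change in bond order, with a synchronicity of 0.78 at the transition state. As for the position of the saddle point on the path, the blind forecast that the transition state would be central does not hold: the saddle point is early.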